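Look at the reaction as drawn, and at what sits on each reacting atom: `C[C:1]([CH:5]=[CH2:2])=[CH2:7].CC(C)C(=O)[CH:3]=[CH2:6]>>CC(C)C(=O)[C@H:3]1[CH2:7][C:1](C)=[CH:5][CH2:2][CH2:6]1`. In the molecule on the left, C1 carries a methyl group and is bonded to C5 and C7. C5 carries one hydrogen, and C2 and C7 are methylene ends. In the other molecule, C3 carries a carbonyl group, with an isopropyl group on the other side of the carbonyl carbon, and C6 is a methylene end. As drawn, from left to right, this step is a Diels-Alder reaction.

What must change? You can read that off the product. C2-C6 forms and C7-C3 forms, so two new bonds close a six-membered ring. C1-C7 drops to a single bond, C2-C5 drops to a single bond, and C6-C3 drops to a single bond, while C5-C1 rises to a double bond.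

Where was the saddle point found? It was optimised at B3LYP-D3(BJ)/def2-SVP, along with the minima on both sides, and there the reacting atoms form a ring of six atoms. Its shape is endo and s-cis: the oxygen of the carbonyl group on C3 stands on the same side of its bond to C3 as the double bond C6-C3. Every other level you meet here is a single point on those geometries.

Two questions are open. How high is the barrier, and how far does that number differ from level to level? Unless something else is named, barriers are counted from the separated molecules and given in electronic energy, in the gas phase, at B3LYP-D3(BJ)/def2-SVP. For the geometry's own level, the calculation gives a 7.5 kcal/mol barrier above the separated molecules, in electronic energy at B3LYP-D3(BJ)/def2-SVP in the gas phase. And the step as a whole? It comes with a reaction energy of -45.8 kcal/mol between the separate, relaxed molecules of the two sides, in electronic energy at B3LYP-D3(BJ)/def2-SVP in the gas phase.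

Now keep one functional and go from one basis set to another, through three single points. The opening single point yields a 10.5 kcal/mol barrier above the separated molecules, in electronic energy at M06-2X/6-31G(d)//B3LYP-D3(BJ)/def2-SVP in the gas phase. For the whole step it yields a reaction energy of -51.0 kcal/mol between the separate, relaxed molecules of the two sides, in electronic energy at M06-2X/6-31G(d)//B3LYP-D3(BJ)/def2-SVP in the gas phase. How far is that barrier from the one you started with? In electronic energy in the gas phase, the change from B3LYP-D3(BJ)/def2-SVP to M06-2X/6-31G(d)//B3LYP-D3(BJ)/def2-SVP raises the barrier, counted from the separated molecules, by 3.0 kcal/mol.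

What does the second basis set bring? You get a 12.4 kcal/mol barrier above the separated molecules, in electronic energy at M06-2X/6-311+G(d,p)//B3LYP-D3(BJ)/def2-SVP in the gas phase. Beside it stands a reaction energy of -46.3 kcal/mol between the separate, relaxed molecules of the two sides, in electronic energy at M06-2X/6-311+G(d,p)//B3LYP-D3(BJ)/def2-SVP in the gas phase. Again, how far? In electronic energy in the gas phase, the change from B3LYP-D3(BJ)/def2-SVP to M06-2X/6-311+G(d,p)//B3LYP-D3(BJ)/def2-SVP raises the barrier, counted from the separated molecules, by 4.9 kcal/mol.

And the third? This single point brings a 14.0 kcal/mol barrier above the separated molecules, in electronic energy at M06-2X/def2-TZVP//B3LYP-D3(BJ)/def2-SVP in the gas phase. For the whole step you read a reaction energy of -44.7 kcal/mol between the separate, relaxed molecules of the two sides, in electronic energy at M06-2X/def2-TZVP//B3LYP-D3(BJ)/def2-SVP in the gas phase. One last question: how far this time? In electronic energy in the gas phase, the change from B3LYP-D3(BJ)/def2-SVP to M06-2X/def2-TZVP//B3LYP-D3(BJ)/def2-SVP raises the barrier, counted from the separated molecules, by 6.5 kcal/mol.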